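`C[CH:6](C)[CH2:3][O:5][C:8](C(F)(F)F)=[O:7]>>C[C:6](C)=[CH2:3].FC(F)(F)[C:8](=[O:5])[OH:7]`

`FC(F)(F)[C:8](=[O:7])[O:5][CH2:3][CH:6]1CCCC1>>FC(F)(F)[C:8]([OH:7])=[O:5].C1CC[C:6](=[CH2:3])C1`

Read from left to right, both reactions drawn here are of one class: each is an ester pyrolysis (syn elimination of an acid from a carboxylic or carbonic ester).

The isobutyl member and the cyclopentylmethyl member share one core: a trifluoroacetate ester in which the trifluoromethyl group sits on the carbonyl carbon C8, the carbonyl oxygen is O7, and the ester oxygen O5 joins C8 to the methylene carbon C3. C3 is bonded to C6, a tertiary carbon that carries the hydrogen H6. In both members the new bond H6-O7 forms, while H6-C6 and C3-O5 break. C6-C3 rises to a double bond, O5-C8 rises to a double bond, and C8-O7 drops to a single bond. The one group that is changed is the alkyl group on O5, and the difference lies in the two carbon substituents on C6. In the isobutyl member C6 bears two separate methyl groups. In the cyclopentylmethyl member these positions are tied into a five-membered carbocycle with C6 as a ring atom. The change therefore stands directly on a reacting atom. Each reaction gives trifluoroacetic acid, with the former H6 on O7, and an alkene with its double bond between C6 and C3: isobutene from the isobutyl member, methylenecyclopentane from the cyclopentylmethyl member.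

One set of geometries, from the gas phase, serves both media; gaps of 1.0 kcal/mol or less are left uncalled; the two barriers have the same kind of zero: the reactant at its lowest located minimum; all barriers here are electronic energies from one level, B3LYP-D3(BJ)/def2-SVP.

In the gas phase the calculation gives 48.0 kcal/mol for the isobutyl member and 46.2 kcal/mol for the cyclopentylmethyl member: the cyclopentylmethyl member has the lower barrier, by 1.8 kcal/mol.

The isobutyl member's barrier stands at 46.7 kcal/mol and the cyclopentylmethyl member's at 45.0 kcal/mol in a conductor-like polarizable continuum model of toluene, a gap of 1.7 kcal/mol with the cyclopentylmethyl member as the lower.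

The barriers move by -1.3 kcal/mol for the isobutyl member and by -1.2 kcal/mol for the cyclopentylmethyl member between the gas phase and the conductor-like model of toluene; the gap between the two, counted as the cyclopentylmethyl member's barrier less the isobutyl member's, changes from -1.8 kcal/mol to -1.7 kcal/mol, by 0.1 kcal/mol.

Over 157 counted pairs, made of 169 reactions of this class, the sizes of the moves have these medians: 0.4 kcal/mol for a barrier, 0.4 kcal/mol for a gap; for eight of ten gaps the move is 0.8 kcal/mol or less; counted over the 105 pairs whose gap is called in the gas phase: the same order in the conductor-like model of toluene in 100, the other order in none, too close to call in 5; the count takes in this pair too.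

For a further pair of this class, carry the gap over from the gas phase to the conductor-like model of toluene unchanged and allow 0.8 kcal/mol, which covers eight cases of ten; a barrier by itself moves by 0.4 kcal/mol in the median, no further than a gap (0.4 kcal/mol); the 0.8 kcal/mol comes from the spread of the gaps' moves and says nothing of the error of the continuum model.

This pair's own move of the gap, 0.1 kcal/mol, lies within the 0.8 kcal/mol that covers eight cases of ten; the pair's order holds: the cyclopentylmethyl member has the lower barrier in the gas phase and in the conductor-like model of toluene.

How often such an estimate holds was counted on some computed cases of the class; for further cases it may hold less often.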